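On seeing `C[NH:4][N:7](O)[CH2:9][C:3]#[CH:6]`, the forecaster thought of a fragmentation through a ring of six reacting atoms that would pass a single transition state. The drawn structures say what must happen. H4 sits on N4, and N4 is bonded to N7, which carries a hydroxy group and the methylene carbon C9. C9 is joined to C3, and C3 to the terminal carbon C6 of the alkyne. In going to `C/[N:4]=[N:7]/O` and `[CH2:6]=[C:3]=[CH2:9]`, C6-H4 forms, N4-H4 breaks and N7-C9 breaks. N7-N4 rises to a double bond, C9-C3 rises to a double bond, C6-C3 drops from a triple to a double bond, and C3 ends as the middle carbon of the allene.

The forecaster reasoned that the substituents would help. It thought that the lone pair of the hydroxy oxygen would stabilise the developing double bond between the two nitrogen atoms, and that the methyl group on N4 would do no harm. The forecaster argued that a weak single bond between the nitrogen atoms would be exchanged for a strong double bond, which it expected to supply a driving force. The forecaster judged the bond from nitrogen to the methylene carbon to be an ordinary single bond. The barrier should therefore lie below that of the all-carbon analogue, in the forecaster's view. It reasoned that bending the linear alkyne to accept the hydrogen would still cost energy and that the ring would be tight. For the geometry, the forecaster pictured a hydrogen caught midway between nitrogen and carbon, so the bond from nitrogen to hydrogen should be clearly stretched. The forecaster thought that the cleavage of the bond from nitrogen to carbon would stay close to the motion of the hydrogen, so that this bond should be well extended too. The forecaster concluded that the transition state would be central in character.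

The geometry comes before the energy. For the bond that gives up the hydrogen, the calculation gives N4-H4 at 1.03 Å at the reactant end of the path and N4-H4 at 1.14 Å at the transition state. On this length, the forecast of 1.30 Å for N4-H4 came out 0.16 Å too long. At the receiving carbon the calculation gives C6-H4 at 1.65 Å, and the finished bond has C6-H4 at 1.10 Å at the product end of the path. The bond between nitrogen and the methylene carbon is the next to ask about, and here the calculation gives N7-C9 at 1.47 Å at the reactant end of the path and N7-C9 at 2.26 Å at the transition state. On this length, the forecast of 2.00 Å for N7-C9 came out 0.26 Å too short.

Lengths of different bonds are hard to set against each other, and bond orders put the three changes on one scale. In what follows, the bond orders are of Wiberg's kind, in the IAO basis and the charges are IAO charges, at B3LYP-D3(BJ)/def2-SVP. By this count, N7-C9 stands at 65% of its change in bond order at the transition state, whereas N4-H4 stands at 27% of its change in bond order and C6-H4 stands at 23% of its change in bond order. The cleavage of N7-C9 thus runs further ahead of the motion of the hydrogen than the forecaster had guessed. The calculation finds that the bond order of N4-H4 at the transition state, 0.65, is larger than that of N7-C9, 0.34. In the skeleton that takes up the change, the calculation gives an N7-N4 bond order of 1.41 at the transition state, a C9-C3 bond order of 1.49 and a C6-C3 bond order of 2.39. As for the sequence, along the path N7-C9 changes before N4-H4, and along the path C6-H4 lags behind N7-C9. The calculation also finds that along the path the bonds change in one stage, with a synchronicity of 0.65 at the transition state. Over the whole ring, the three forming and breaking bonds have made 38% of their change in bond order on average at the transition state. On the position of the saddle point along the path, the blind forecast that the transition state would be central does not hold: the transition state is early.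

The height of the climb remains. For the energies, what follows is electronic energy at ωB97M-V/def2-TZVP on geometries from B3LYP-D3(BJ)/def2-SVP in the gas phase wherever nothing else is named, with each barrier counted from the minimum at the reactant end of the path. Between the two ends the calculation gives a reaction energy in electronic energy between the minima at the two ends of the path at ωB97M-V/def2-TZVP//B3LYP-D3(BJ)/def2-SVP in the gas phase that comes to -9.7 kcal/mol. For the climb itself the calculation gives a 37.5 kcal/mol barrier in electronic energy above the minimum at the reactant end of the path at ωB97M-V/def2-TZVP//B3LYP-D3(BJ)/def2-SVP in the gas phase. On this height, the blind forecast of 28.0 kcal/mol for the barrier in electronic energy above the minimum at the reactant end of the path at ωB97M-V/def2-TZVP//B3LYP-D3(BJ)/def2-SVP in the gas phase came out 9.5 kcal/mol too low.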